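The forecaster thought of charge on seeing `C(CC[N:9](CC)[C@H]1CC[C@H](OCC#Cc2c(-c3ccccc3)sc3ccccc32)O[C@H]1C)[CH2:4][Br:8]>>C1C[C@@H](O[C@H]([C@H]1[N+:9]1(CC)[CH2:4]CCC1)C)OCC#Cc1c2c(sc1-c1ccccc1)cccc2.[Br-:8]`. The step is a ring closure in which an amine displaces bromide from its own chain. As drawn, N9 carries an ethyl group, a four-carbon chain whose terminal carbon C4 bears the bromine, and a carbon of a six-membered ring that holds one oxygen. N9-C4 forms and C4-Br8 breaks, so N9 and the four chain carbons close a five-membered ring with a positive nitrogen, and bromide leaves as its own ion.

The forecaster reasoned that two neutral groups would become a separated cation and anion. It judged that separation to be the main cost of the step. Bromide should be a good leaving group, and the primary carbon C4 should be open to attack. Three alkyl groups should make N9 a fairly strong nucleophile. The tether should keep nitrogen, carbon and bromine out of a straight line, and that should add some cost. Freezing the chain rotors should add a further free-energy penalty. The forecaster concluded that the cost of separating charge should outweigh the help from the leaving group and the nucleophile.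

For the transition state, the forecaster pictured a late structure. It expected the bond from C4 to bromine to be strongly stretched. It reasoned that N9-C4 should be fairly short, since bromide would leave only once substantial bonding to nitrogen had developed.

The neural network potential OrbMol v2 produced both energies and geometries. Barriers count from the path's first minimum, as gas-phase free energy (low modes after Grimme, at 298 K and 1 atm), except where stated.

How high is the climb? The computation yields a 27.2 kcal/mol barrier. The blind forecast of 23.0 kcal/mol for the barrier was 4.2 kcal/mol too low. Across the whole step there stands a reaction energy that comes to 0.6 kcal/mol between the two end minima, the products lying together as an ion pair. A single starting conformer lies behind the barrier.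

Now the bond to bromine. The reactant has C4-Br8 measuring 1.95 Å at the path's start, and the saddle point shows C4-Br8 at 2.52 Å at the transition state. The guess of 2.60 Å for C4-Br8 ended up 0.08 Å too long.

The Wiberg bond orders stem from GFN2-xTB. The transition state carries C4-Br8 with a bond order of 0.54 at the saddle point, beside N9-C4 with a bond order of 0.34. Turning to the ring bond, the product has N9-C4 at 1.53 Å at the product end of the path. At the transition state the structure has N9-C4 at 2.02 Å at the saddle point. The guess of 2.05 Å for N9-C4 came out 0.03 Å too long. The potential imitates ωB97M-V/def2-TZVPD. The reaction energy is uphill only because nothing solvates the ions in the gas phase: in a polar solvent such a ring closure runs downhill, to the ammonium salt.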